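`CC(=O)[C:5]#[N+:2][O-:7].C[CH:4]=[CH2:3]`

I start with the bonds. C5-C3 forms. O7-C4 forms. Those are the two new bonds, and nothing breaks outright. I look at the partners: `CC(=O)[C:5]#[N+:2][O-:7]` and `C[CH:4]=[CH2:3]`. C5 carries the acetyl group and is triply bonded to N2. N2 bears the formal positive charge, O7 the formal negative one. In the alkene, C3 is the methylene end and C4 carries the methyl group. I write the product next: `CC(=O)[C:5]1=[N:2][O:7][C@H:4](C)[CH2:3]1`. C5-N2 drops to a double bond. C3-C4 drops to a single bond. The oxygen ends up on the carbon with the methyl group. The carbon of the three-atom unit ends up on the methylene end. At the saddle point the reacting atoms form a ring of five atoms: C5, N2, O7, C4, C3. I accept that picture and move on.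

Now my questions. How high is the climb to this saddle point? Is there one number for it, or several? What does the number depend on when the geometries stay as they are?

I fix a convention before I quote anything: the level is ωB97M-V/def2-TZVP//B3LYP-D3(BJ)/def2-SVP in the gas phase and the energies are given in electronic energy, unless something else is named; a barrier is counted from the separated molecules. With that fixed, the calculation finds a barrier in electronic energy above the separated molecules at ωB97M-V/def2-TZVP//B3LYP-D3(BJ)/def2-SVP in the gas phase that comes to 9.2 kcal/mol.

That is one reading of the same saddle point. Next I keep the structures and change only the method. Side by side, the barrier in electronic energy above the separated molecules in the gas phase, always with the saddle point and the minima on both sides as optimised at B3LYP-D3(BJ)/def2-SVP, comes to 4.7 kcal/mol at B3LYP-D3(BJ)/def2-SVP, 5.1 kcal/mol at PBE0-D3(BJ)/def2-SVP, 10.6 kcal/mol at ωB97X-D/def2-TZVP and 9.2 kcal/mol at ωB97M-V/def2-TZVP.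

Now I take each one against the method that gave the geometry. One comparison: going from B3LYP-D3(BJ)/def2-SVP to PBE0-D3(BJ)/def2-SVP//B3LYP-D3(BJ)/def2-SVP, in electronic energy in the gas phase, moves the barrier, counted from the separated molecules, by 0.5 kcal/mol, which counts as about the same. The other comparison: going from B3LYP-D3(BJ)/def2-SVP to ωB97X-D/def2-TZVP//B3LYP-D3(BJ)/def2-SVP, in electronic energy in the gas phase, raises the barrier, counted from the separated molecules, by 5.9 kcal/mol.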